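Which bonds have to be made and broken in `C[Si](C)(C)C/[C:6](=[N:5]\C)[C:9](C)=[N+:3]=[N-:7]>>C[Si](C)(C)C[c:6]1[n:5](C)[n:7][n:3][c:9]1C`?

As drawn, from left to right, this step is a ring closure of an alpha-diazoimine to a 1,2,3-triazole.

N5-N7 is the new bond, and no bond is lost.

What stands on the left? An open chain. C6 is an imine carbon, doubly bonded to N5, and N5 carries a methyl group. C6 also carries a trimethylsilylmethyl group and is singly bonded to C9. C9 carries a methyl group and the diazo unit: it is doubly bonded to N3, and N3 is doubly bonded to the terminal N7. N3 bears a formal positive charge, N7 bears a formal negative charge, and N7 has no substituent.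

What stands on the right? The product is a five-membered ring of three adjacent nitrogen atoms and two carbon atoms.

How does the new bond fit into that ring? N5-N7 closes it, so N5 now stands between C6 and N7, and N7 stands between N5 and N3. N5 ends with three single bonds, to C6, to N7 and to its methyl group.

What happens to the remaining drawn bonds and charges? With the ring written in localised double bonds, C6-C9 rises to a double bond, and N5-C6 and N3-C9 each drop to a single bond. N3 and N7 carry no formal charge on this side.

The geometries come from B3LYP-D3(BJ)/def2-SVP and stay the same at both levels; each reaction energy is taken between the reactant and the product, each at its lowest located minimum; electronic energies in the gas phase are used throughout.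

From B3LYP-D3(BJ)/def2-SVP to ωB97M-V/def2-TZVP this step's reaction energy goes from -24.6 kcal/mol to -29.9 kcal/mol, a shift of -5.3 kcal/mol.

In this class, with 92 steps counted, the shift has a median of -4.5 kcal/mol, eight of ten from -5.7 kcal/mol to -3.9 kcal/mol; this step, one of those counted, lies inside that span.

Given a further step of the class, the estimate of the reaction energy at ωB97M-V/def2-TZVP is the value at B3LYP-D3(BJ)/def2-SVP less 4.5 kcal/mol, with a margin of 1.2 kcal/mol, that span's farthest reach from its median; the margin is on the shift between the two levels alone, not on how accurate either level is.

Applied to this step, the rule turns -24.6 kcal/mol into -29.1 kcal/mol (less 4.5 kcal/mol); at ωB97M-V/def2-TZVP the calculation gives -29.9 kcal/mol; the two values lie 0.8 kcal/mol apart, inside the margin.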